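`CO[B-:3](OC)([c:7]1ccc(Cl)cc1)[N:4](C)[Cl:5]`

Boron B3 carries a formal negative charge and four groups: two methoxy groups, a chlorophenyl ring bound through C7, and N4. N4 in turn bears a methyl group and the chlorine Cl5, and the ring carries a second chlorine of its own. The reaction as drawn is `CO[B-:3](OC)([c:7]1ccc(Cl)cc1)[N:4](C)[Cl:5]>>CO[B:3](OC)[N:4](C)[c:7]1ccc(Cl)cc1.[Cl-:5]`.

The step drawn here, read from left to right, is a shift of carbon from boron to nitrogen with loss of chloride.

Three bonds change: C7-N4 forms, C7-B3 breaks and N4-Cl5 breaks. Cl5 leaves as chloride, and boron ends neutral with three neighbours: its two methoxy groups and N4, which now holds the ring.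

How high is the climb over this saddle point, and does one number describe it? The same saddle point can be quoted as several numbers, so the setting comes first. The setting, unless another is named: electronic energy, ωB97M-V/def2-TZVP//B3LYP-D3(BJ)/ma-def2-SVP (with p functions on hydrogen), a conductor-like polarizable continuum model of tetrahydrofuran, with a barrier measured from the reactant at its lowest located minimum; the geometries were optimised in that medium too. The calculation gives the step a 23.1 kcal/mol barrier at ωB97M-V/def2-TZVP//B3LYP-D3(BJ)/ma-def2-SVP (with p functions on hydrogen) in a conductor-like polarizable continuum model of tetrahydrofuran, in electronic energy, above the reactant at its lowest located minimum.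

What do the vibrations bring? Zero-point energy comes in first, with a 22.1 kcal/mol barrier at ωB97M-V/def2-TZVP//B3LYP-D3(BJ)/ma-def2-SVP (with p functions on hydrogen) in a conductor-like polarizable continuum model of tetrahydrofuran, in electronic energy with zero-point energy, above the reactant at its lowest located minimum. Enthalpy then gives a 22.2 kcal/mol barrier at ωB97M-V/def2-TZVP//B3LYP-D3(BJ)/ma-def2-SVP (with p functions on hydrogen) in a conductor-like polarizable continuum model of tetrahydrofuran, in enthalpy, above the reactant at its lowest located minimum. Free energy comes next, with a 21.8 kcal/mol barrier at ωB97M-V/def2-TZVP//B3LYP-D3(BJ)/ma-def2-SVP (with p functions on hydrogen) in a conductor-like polarizable continuum model of tetrahydrofuran, in free energy (harmonic, 1 atm), above the reactant at its lowest located minimum.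

The harmonic picture can be replaced for the soft vibrations. The treatment of low modes after Grimme gives each vibration an entropy between that of a harmonic oscillator and that of a free rotor, closer to the rotor the softer the vibration, and keeps zero-point energy and enthalpy harmonic. With that treatment, the step has a 21.9 kcal/mol barrier at ωB97M-V/def2-TZVP//B3LYP-D3(BJ)/ma-def2-SVP (with p functions on hydrogen) in a conductor-like polarizable continuum model of tetrahydrofuran, in free energy (low modes after Grimme, 1 atm), above the reactant at its lowest located minimum. The standard state is the last choice, which brings a 21.8 kcal/mol barrier at ωB97M-V/def2-TZVP//B3LYP-D3(BJ)/ma-def2-SVP (with p functions on hydrogen) in a conductor-like polarizable continuum model of tetrahydrofuran, in free energy (harmonic, 1 M), above the reactant at its lowest located minimum and a 21.9 kcal/mol barrier at ωB97M-V/def2-TZVP//B3LYP-D3(BJ)/ma-def2-SVP (with p functions on hydrogen) in a conductor-like polarizable continuum model of tetrahydrofuran, in free energy (low modes after Grimme, 1 M), above the reactant at its lowest located minimum.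

Does the level of theory move the number? The geometries stay the same, and only the energies change their method. On the geometries optimised at B3LYP-D3(BJ)/ma-def2-SVP (with p functions on hydrogen), the saddle point's and those of the minima on both sides, the barrier in electronic energy above the reactant at its lowest located minimum in a conductor-like polarizable continuum model of tetrahydrofuran comes to 12.4 kcal/mol at B3LYP-D3(BJ)/ma-def2-SVP (with p functions on hydrogen), 15.0 kcal/mol at B3LYP-D3(BJ)/def2-TZVP, 21.4 kcal/mol at ωB97X-D/def2-TZVP and 23.1 kcal/mol at ωB97M-V/def2-TZVP.

What does the surrounding medium do to the barrier? Three continuum media stand side by side on the same geometries. The barrier, counted from the reactant at its lowest located minimum, falls by 5.8 kcal/mol on the way from the gas phase into a conductor-like polarizable continuum model of tetrahydrofuran, at B3LYP-D3(BJ)/ma-def2-SVP (with p functions on hydrogen), both on the geometries optimised in a conductor-like polarizable continuum model of tetrahydrofuran, in electronic energy. Beside it, the barrier, counted from the reactant at its lowest located minimum, falls by 6.1 kcal/mol on the way from the gas phase into a conductor-like polarizable continuum model of dichloromethane, at B3LYP-D3(BJ)/ma-def2-SVP (with p functions on hydrogen), both on the geometries optimised in a conductor-like polarizable continuum model of tetrahydrofuran, in electronic energy. For the third medium, the barrier, counted from the reactant at its lowest located minimum, falls by 7.1 kcal/mol on the way from the gas phase into a conductor-like polarizable continuum model of water, at B3LYP-D3(BJ)/ma-def2-SVP (with p functions on hydrogen), both on the geometries optimised in a conductor-like polarizable continuum model of tetrahydrofuran, in electronic energy.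

Where does the step lead once the saddle point is passed? The step ends with a -75.7 kcal/mol reaction energy at B3LYP-D3(BJ)/ma-def2-SVP (with p functions on hydrogen) in a conductor-like polarizable continuum model of tetrahydrofuran, in electronic energy, between the minima at the two ends of the path. Its two ends also show a -67.5 kcal/mol reaction energy at ωB97M-V/def2-TZVP//B3LYP-D3(BJ)/ma-def2-SVP (with p functions on hydrogen) in a conductor-like polarizable continuum model of tetrahydrofuran, in electronic energy, between the minima at the two ends of the path.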